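In `O=C(C(F)(F)F)/[CH:2]=[CH:9]/[CH2:8][N:1]=[N+:4]=[N-:3]>>O=C(C(F)(F)F)[C@@H:2]([N:3]=[N+:4]=[N-:1])[CH:9]=[CH2:8]`, the bond to be made is N3-C2 and the bond to be broken is N1-C8. As drawn, from left to right, this step is a [3,3]-sigmatropic shift of an allylic azide (Winstein rearrangement).

What is the starting molecule? `[N-:3]=[N+:4]=[N:1][CH2:8]/[CH:9]=[CH:2]/C(=O)C(F)(F)F` is an allylic azide and a trifluoromethyl ketone. Its methylene carbon C8 bears the azide chain through N1, and the chain runs N1, N4, N3. C9 and C2 are joined by a double bond, drawn trans, and C2 bears one hydrogen and the carbonyl carbon of the ketone.

What does the carbon chain become? C9-C2 drops to a single bond and C8-C9 rises to a double bond, which leaves C8 as the methylene end of a vinyl group.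

And the azide chain? N4 is its central atom, with the formal positive charge. The formal negative charge stands on N3 in the reactant and on N1 in the product, where N3 is the atom bonded to carbon.

What stands at C2 in the product? `[CH2:8]=[CH:9][C@H:2]([N:3]=[N+:4]=[N-:1])C(=O)C(F)(F)F` has four different groups on C2: the hydrogen, the carbonyl carbon of the ketone, the vinyl group through C9 and the azide through N3, so C2 is a stereocentre, drawn as a single configuration.

The barriers told here are electronic energies, all at B3LYP-D3(BJ)/def2-SVP; the zero of every barrier is the reactant at its lowest located minimum; the structures are the gas-phase ones throughout, and a solvent model is laid on them in single-point calculations. For this step the calculation gives a barrier of 29.0 kcal/mol in the gas phase and of 29.1 kcal/mol in a conductor-like polarizable continuum model of acetonitrile, a shift of +0.1 kcal/mol with the change of medium. Across the 140 steps counted in this class, the median of the shifts is -1.7 kcal/mol, and -2.6 kcal/mol to -0.7 kcal/mol is the span of eight in ten; this step, itself counted, lies above that span. With a further step of the class in view, its barrier in the gas phase less 1.7 kcal/mol stands for the one in the conductor-like model of acetonitrile, in most cases within 1.0 kcal/mol, the farthest that the span runs from its median; the margin tells how well the one medium's barrier can stand in for the other's, nothing on the continuum model's accuracy; more than half of the median shift is margin here (1.0 kcal/mol of 1.7 kcal/mol): the direction carries to a further step, the size much less so. With this step's own numbers the rule reads 29.0 kcal/mol less 1.7 kcal/mol, or 27.3 kcal/mol; in the conductor-like model of acetonitrile the calculation finds 29.1 kcal/mol, a distance of 1.8 kcal/mol, outside the margin; without the 1.7 kcal/mol of the rule the gap is 0.1 kcal/mol, the smaller of the two: here the 1.7 kcal/mol takes the estimate further off.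

How often such an estimate holds was counted on some computed cases of the class; for further cases it may hold less often.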